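Looking at the two structures, the forecaster thought at once of a single ring-closing event between a cyclic diene and an alkene that bears an ester group. Let us put the molecules on the board before we follow that thought. Partner A is `Cl[C:2]1=[CH:9]C[CH:5]=[CH:6]1`, which bears C2, C5, C6 and C9, and partner B is `[CH2:7]=[CH:4]C(=O)OC`, which bears C4 and C7. The labelled reaction is `Cl[C:2]1=[CH:9]C[CH:5]=[CH:6]1.COC(=O)[CH:4]=[CH2:7]>>COC(=O)[C@@H:4]1[C@H:5]2C[C@H:9]([C:2](Cl)=[CH:6]2)[CH2:7]1`. Reading it off as drawn, C9-C7 forms and C5-C4 forms, and these two new bonds turn the five-membered ring into a bridged bicycle. The chlorine stands on C2, the neighbour of C9, and the ester group stands on C4.

Now the reasoning. The forecaster argued that the ester group should polarise the alkene, so that the unsubstituted end would be attacked by the diene ahead of the substituted end. It reasoned that the bond to the unsubstituted carbon should therefore be the shorter of the two at the saddle point, and that the bond to the ester-bearing carbon would be stretched. The forecaster pictured both forming bonds as still much longer than finished single bonds and the diene as only mildly bent, so it expected a transition state on the reactant side. For the barrier, the forecaster assumed an electronic part typical of an acrylate meeting a cyclic diene. To this it expected to add the cost of two free molecules becoming one, and it thought the chlorine would bring a small inductive penalty.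

We turn to the calculation, geometry to begin with. The reacting atoms close a ring of six atoms at the saddle point, in the endo arrangement, with the ester carbonyl group s-cis to the C4-C7 double bond, and the path runs in one stage. The optimised structure has C9-C7 measuring 2.07 Å at the transition state. The forecast of 2.12 Å for C9-C7 was 0.05 Å too long, which counts as a hit. The other new bond, on the ester side of partner B, appears with C5-C4 measuring 2.44 Å. On this distance, the forecast of 2.35 Å for C5-C4 was 0.09 Å too short, which counts as a hit. For scale, the finished bicycle shows C9-C7 measuring 1.56 Å at the product end of the path and C5-C4 measuring 1.58 Å.

How far along are the bonds electronically? A word on terms: by bond order is meant the Wiberg bond order in the IAO basis, by charge the IAO charge, at B3LYP-D3(BJ)/def2-SVP. We find that C9-C7 has covered 46% of the way to its product bond order at the transition state, and that C5-C4 has covered 27% of the way to its product bond order. Over the pair, the two forming bonds have made 37% of their change in bond order on average. As for where the saddle point lies on the path, the blind forecast that the transition state would be early holds: the saddle point is early.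

Some charge moves between the molecules as well: partner A has given up 0.13 e of charge at the transition state.

What remains is the height of the climb, and here we need a convention: barriers are counted from the separated molecules; unless something else is named they are given in free energy (low modes after Grimme, 1 atm), in the gas phase, at ωB97M-V/def2-TZVP//B3LYP-D3(BJ)/def2-SVP. We can take the electronic part apart before asking for the free energy. The 15.7 kcal/mol of electronic energy to distort partner A, the 8.7 kcal/mol of electronic energy to distort partner B and the electronic interaction energy of -18.2 kcal/mol between them add up to the barrier of 6.2 kcal/mol in electronic energy above the separated molecules at B3LYP-D3(BJ)/def2-SVP in the gas phase. On the far side of the saddle point the calculation gives a -12.1 kcal/mol reaction energy in free energy (low modes after Grimme, 1 atm) between the separate, relaxed molecules of the two sides at ωB97M-V/def2-TZVP//B3LYP-D3(BJ)/def2-SVP in the gas phase. The climb itself comes out as a barrier in free energy (low modes after Grimme, 1 atm) above the separated molecules at ωB97M-V/def2-TZVP//B3LYP-D3(BJ)/def2-SVP in the gas phase that comes to 27.9 kcal/mol. Set against that number, the blind forecast of 26.5 kcal/mol for the barrier in free energy (low modes after Grimme, 1 atm) above the separated molecules at ωB97M-V/def2-TZVP//B3LYP-D3(BJ)/def2-SVP in the gas phase was 1.4 kcal/mol too low, which counts as a hit.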